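Let us put the structures on the board and begin where the forecaster began. The forecaster pictured the step as the shift of a saturated carbon within a formate ester, through a ring of four atoms. It reasoned that the migrating carbon would have to keep hold of two carbons at once, so the barrier should be very high. The forecaster judged that the groups on the ring atoms would give no conjugation to ease such a shift. It thought that the formyl carbon could take up the new bond well enough to keep the cost within bounds. The forecaster argued that the bonds traded between the two sides should come near to balancing, so the transition state was expected to be central. For the breaking carbon-carbon bond it expected a long stretch. The breaking carbon-oxygen bond was expected to stretch by a smaller amount, since the forecaster thought that the growing carbonyl next to it would make up part of the loss.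

Now we read the drawing ourselves. The whole step is `C[CH2:4][CH:2](CO)[O:6][CH:1]=O>>OC[CH:2]=[O:6].C[CH2:4][CH:1]=O`. In the reactant `C[CH2:4][CH:2](CO)[O:6][CH:1]=O`, C2 bears the ethyl group through C4, a hydroxymethyl group, and the ester oxygen O6, and O6 is bonded to the formyl carbon C1. On the product side we have two molecules, `OC[CH:2]=[O:6]` and `C[CH2:4][CH:1]=O`. Between these pictures C4-C1 forms, C2-C4 breaks and O6-C1 breaks, while C2-O6 rises to a double bond. The four atoms C2, C4, C1 and O6 make up the ring at the saddle point.

What does that ring look like? The calculation gives lengths of 2.03 Å for C4-C1 and 2.18 Å for C2-C4 and 1.73 Å for O6-C1 at the transition state. For the bonding inside it we need a convention: the charges are IAO charges and the bond orders are of Wiberg's kind, in the IAO basis, at B3LYP-D3(BJ)/def2-SVP on the data set's geometries. With that, the calculation gives a C4-C1 bond order of 0.43 at the transition state, a C2-C4 bond order of 0.36 and an O6-C1 bond order of 0.48. The fourth side of the ring shows a C2-O6 bond order of 1.29. On how much of the change is done: on average the three forming and breaking bonds stand at 55% of their change in bond order. The charges around the ring come out as -0.35 e on C4 and 0.33 e on C1.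

How high does all this stand? A word on conventions: the level is B3LYP-D3/TZVP in the gas phase and the energies are given in electronic energy, unless something else is named; a barrier is counted from the reactant as the data set optimised it on its own. Bond orders and charges are ours, at B3LYP-D3(BJ)/def2-SVP on the geometries of the RGD1 data set; the energies are that set's own, at B3LYP-D3/TZVP; the set assigned the saddle point to this reaction with a trained classifier, and it reports no path followed from it at a DFT level. For the forward direction the calculation gives an 88.8 kcal/mol barrier in electronic energy at B3LYP-D3/TZVP in the gas phase (above the reactant as the data set optimised it on its own). Between the two sides it gives a reaction energy in electronic energy at B3LYP-D3/TZVP in the gas phase (between the molecules of the two sides, each as the data set optimised it on its own) that comes to 22.2 kcal/mol. At this level the calculation puts the separate products uphill of the near balance that was forecast for the bonds traded. For the way back it gives a 66.6 kcal/mol reverse barrier in electronic energy at B3LYP-D3/TZVP in the gas phase (above the separate products, each as the data set optimised it on its own).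

We can now go through the items one at a time. On the barrier: the blind forecast of 70.0 kcal/mol for the barrier in electronic energy at B3LYP-D3/TZVP in the gas phase (above the reactant as the data set optimised it on its own) was 18.8 kcal/mol too low. On the place of the saddle point between the two sides: the blind forecast that the transition state would be central holds: the transition state is central. On the carbon-carbon bond that breaks: the blind forecast of 2.20 Å for C2-C4 at the transition state was 0.02 Å too long, which counts as a hit. On the ester bond that breaks: the forecast of 1.80 Å for O6-C1 was 0.07 Å too long, which counts as a hit.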